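`N[O:1][C:7](N)=O.N=[C:5]=[O:8]`

Bond bookkeeping: O1-C5 forms, C7-O8 forms, C7-O1 breaks. The partners are `N[O:1][C:7](N)=O` and `N=[C:5]=[O:8]`, and the labelled product is `[H]/N=[C:5](/[O:8][C:7](N)=O)[O:1]N`.

Reading the drawings. In the carbamate, O1 carries an amino group and is bonded to the carbonyl carbon C7, which also bears an amino group. In the isocyanic acid partner, C5 is double-bonded on one side to nitrogen and on the other to O8. In the product C5 keeps its double bond to nitrogen and holds O1 and O8 by single bonds; C5-O8 drops to a single bond. C7 has been handed from O1 to O8, so the C5-O8 unit ends up inserted between O1 and C7. At the saddle point the reacting atoms O1, C5, O8 and C7 form a ring of four atoms.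

One caution for later use. All stationary points, meaning the saddle point and the minima on both sides, were optimised at B3LYP-D3(BJ)/def2-SVP; every other level here is a single point on those structures.

Questions for myself. How high is the barrier at the geometry's own level? What do the other two levels give for it? How much of the number belongs to the dispersion term?

Convention for these notes: energies are given in electronic energy at B3LYP-D3(BJ)/def2-SVP in the gas phase, unless something else is named, and a barrier is counted from the separated molecules.

For the barriers, with the saddle point and the minima on both sides kept as optimised at B3LYP-D3(BJ)/def2-SVP, the barrier in electronic energy above the separated molecules in the gas phase comes to 43.3 kcal/mol at B3LYP-D3(BJ)/def2-SVP, 47.8 kcal/mol at B3LYP/def2-SVP and 47.5 kcal/mol at ωB97M-V/def2-TZVP.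

On the dispersion term alone, at B3LYP-D3(BJ)/def2-SVP, in electronic energy, the D3(BJ) dispersion term lowers the barrier, counted from the separated molecules, by 4.5 kcal/mol.

For the remaining level, set against B3LYP-D3(BJ)/def2-SVP, ωB97M-V/def2-TZVP//B3LYP-D3(BJ)/def2-SVP raises the barrier, counted from the separated molecules, by 4.2 kcal/mol, both in electronic energy in the gas phase.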